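Which orientation of `N#CCN=[N+]=[N-]` over `CC#Cc1ccccn1` gives the smaller barrier to ring closure, and how do the two transition states differ?

In the azide `N#CC[N:5]=[N+:3]=[N-:1]`, the cyanomethyl group sits on N5, N3 stands in the middle of the nitrogen chain, and N1 is the terminal nitrogen with no substituent. In the alkyne `C[C:9]#[C:8]c1ccccn1`, the triple bond joins C9 and C8. C9 carries a methyl group, and C8 carries a pyridyl ring, attached through the ring carbon next to the ring nitrogen. Neither alkyne carbon bears a hydrogen, so both ring carbons of either product carry a substituent. Either product is a five-membered ring of three nitrogens and two carbons, and only the placing of the groups around that ring tells the two apart.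

Each path forms two new bonds from the same two molecules, and there are two ways of pairing the ends. Path 1 is drawn as `N#CC[N:5]=[N+:3]=[N-:1].C[C:9]#[C:8]c1ccccn1>>C[c:9]1[n:5](CC#N)[n:3][n:1][c:8]1-c1ccccn1`. On this path N5-C9 and N1-C8 are the new bonds. Its product `C[c:9]1[c:8](-c2ccccn2)[n:1][n:3][n:5]1CC#N` has N5 beside the methyl-bearing C9, and the pyridyl ring on C8 stands next to N1. Path 2 takes the opposite pairing, drawn as `N#CC[N:5]=[N+:3]=[N-:1].C[C:9]#[C:8]c1ccccn1>>C[c:9]1[n:1][n:3][n:5](CC#N)[c:8]1-c1ccccn1`. Here N5-C8 and N1-C9 are the new bonds. Its product `C[c:9]1[n:1][n:3][n:5](CC#N)[c:8]1-c1ccccn1` has the cyanomethyl group and the pyridyl ring on neighbouring ring atoms, and the methyl group on C9 stands next to N1. On both paths N3 takes part in neither new bond and ends up between N1 and N5 in the ring.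

The forecaster mistook N1 for the nucleophilic end and N5 for the electrophilic end, though in an azide it is the other way round, and reasoned that the cyanomethyl group would sharpen this supposed polarization. It argued that the pyridyl ring would take negative charge at C8, and that C9 would then be the carbon wanting a nucleophile. From that mistaken picture of the azide, the forecaster thought that path 2 would have the better orbital and charge match. It reasoned that the cyanomethyl group beside the pyridyl ring in path 2 would pull the other way. The forecaster reasoned that the ring nitrogen near the methylene of the cyanomethyl group would give a mildly stabilizing contact in path 2. The forecaster expected that path 2 would have the lower barrier, and that the two effects would partly cancel in the gap between the paths.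

Here the level is ωB97M-V/def2-TZVP//B3LYP-D3(BJ)/def2-SVP in the gas phase, energies are told in electronic energy and a barrier is measured from the separated molecules, save where something else is named. Concerning the two barriers, the blind forecast that path 2 would have the lower barrier holds: the barrier in electronic energy above the separated molecules at ωB97M-V/def2-TZVP//B3LYP-D3(BJ)/def2-SVP in the gas phase on path 2, 16.8 kcal/mol, is lower than that on path 1, 19.8 kcal/mol. The blind forecast of 1.5 kcal/mol for the gap by which path 2 would lie below the other, both barriers taken in electronic energy above the separated molecules at ωB97M-V/def2-TZVP//B3LYP-D3(BJ)/def2-SVP in the gas phase, came out 1.5 kcal/mol too small, which counts as a hit.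

In the calculation, the barrier in electronic energy above the separated molecules at ωB97M-V/def2-TZVP//B3LYP-D3(BJ)/def2-SVP in the gas phase of path 2 lies 3.0 kcal/mol below that of path 1. Path 2 is favoured over path 1, of the paths computed. Turning to the two triazole products, the reaction energy in electronic energy between the separate, relaxed molecules of the two sides at ωB97M-V/def2-TZVP//B3LYP-D3(BJ)/def2-SVP in the gas phase on path 1, -78.1 kcal/mol, is lower than that on path 2, -76.9 kcal/mol.

What distinguishes the two transition states from each other? The place to look is the pair of forming bonds in each, and then the atoms that carry them. The bond orders are of Wiberg's kind, in the IAO basis and the charges are IAO charges, at B3LYP-D3(BJ)/def2-SVP. The transition state is early in both paths. The two paths are about the same in the mean share of their change in bond order that the two forming bonds have made and the charge on N1, all at the transition state.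

For the pairs of forming bonds, at the transition state of path 1, N1-C8 and N5-C9 are about equally far along, and N5-C8 and N1-C9 are about equally far along at the transition state of path 2. A single index for each pair is the synchronicity: the synchronicity at the transition state of path 1, 0.93, is smaller than that at the transition state of path 2, 1.00. On the nitrogen that carries the cyanomethyl group, the charge on N5 at the transition state of path 2, -0.19 e, is more positive than that at the transition state of path 1, -0.23 e. The two alkyne carbons carry 0.03 e on C9 at the transition state of path 1 and -0.08 e on C8. The opposite pairing shows -0.05 e on C8 at the transition state of path 2 and -0.02 e on C9.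

How far does the gap hang on the level of theory? The barrier in electronic energy above the separated molecules at B3LYP-D3(BJ)/def2-SVP in the gas phase on path 2, 10.2 kcal/mol, is lower than that on path 1, 14.1 kcal/mol.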